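`C[c:4]1[n:1][n:3][n:8](-c2ccc(-c3cccnc3)cc2)[n:2]1`

A methyl group sits on C4 and a benzene ring, itself bearing a pyridine ring, sits on N8 of the five-membered ring in `C[c:4]1[n:1][n:3][n:8](-c2ccc(-c3cccnc3)cc2)[n:2]1`. C4 is bonded to N1 and N2; N8 is bonded to N3 and N2; N1 and N3 are bonded to each other. The step in question is `C[c:4]1[n:1][n:3][n:8](-c2ccc(-c3cccnc3)cc2)[n:2]1>>C[C:4]#[N+:2][N-:8]c1ccc(-c2cccnc2)cc1.[N:1]#[N:3]`. The step drawn here, read from left to right, is a loss of dinitrogen from a 2,5-disubstituted tetrazole to a nitrile imine. What has to happen can be read off the drawing: C4-N1 breaks and N8-N3 breaks, so the ring opens and N1 with N3 leaves as `N#N`. The remainder is `C[C:4]#[N+:2][N-:8]c1ccc(-c2cccnc2)cc1`, where C4 and N2 are joined by a triple bond, N2 carries a positive formal charge and N8 a negative one, and the methyl and aryl groups stay where they were.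

Three things have to be known before a barrier for this step means anything. How high is the saddle point? From which point is the height counted? How far does the figure move when the level of theory changes?

A number needs its terms stated. Here, unless something else is named, an energy here is an electronic energy at ωB97M-V/def2-TZVP on geometries from B3LYP-D3(BJ)/def2-SVP in the gas phase, and a barrier is counted from the reactant at its lowest located minimum. On those terms the step faces a 46.5 kcal/mol barrier in electronic energy above the reactant at its lowest located minimum at ωB97M-V/def2-TZVP//B3LYP-D3(BJ)/def2-SVP in the gas phase.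

What other starting point is there? One molecule stands on the left, so no pair of partners enters the question. The calculation has a 46.5 kcal/mol barrier in electronic energy above the minimum at the reactant end of the path at ωB97M-V/def2-TZVP//B3LYP-D3(BJ)/def2-SVP in the gas phase.

And how much of the figure belongs to the method? Five levels can be set beside one another on shared geometries. The barrier in electronic energy above the reactant at its lowest located minimum in the gas phase, always with the saddle point and the minima on both sides as optimised at B3LYP-D3(BJ)/def2-SVP, comes to 38.6 kcal/mol at B3LYP-D3(BJ)/def2-SVP, 35.4 kcal/mol at B3LYP-D3(BJ)/def2-TZVP, 44.6 kcal/mol at M06-2X/6-311+G(d,p), 47.3 kcal/mol at M06-2X/6-31G(d) and 46.5 kcal/mol at ωB97M-V/def2-TZVP.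

Each change can also be taken singly, from the level that produced the geometries. For the change that stays with the same functional, in electronic energy in the gas phase, the change from B3LYP-D3(BJ)/def2-SVP to B3LYP-D3(BJ)/def2-TZVP//B3LYP-D3(BJ)/def2-SVP lowers the barrier, counted from the reactant at its lowest located minimum, by 3.2 kcal/mol. Turning to the other functional, in electronic energy in the gas phase, the change from B3LYP-D3(BJ)/def2-SVP to M06-2X/6-311+G(d,p)//B3LYP-D3(BJ)/def2-SVP raises the barrier, counted from the reactant at its lowest located minimum, by 5.9 kcal/mol. With its other basis set, in electronic energy in the gas phase, the change from B3LYP-D3(BJ)/def2-SVP to M06-2X/6-31G(d)//B3LYP-D3(BJ)/def2-SVP raises the barrier, counted from the reactant at its lowest located minimum, by 8.7 kcal/mol.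

Where does the step lead? The step carries a reaction energy in electronic energy between the minima at the two ends of the path at B3LYP-D3(BJ)/def2-SVP in the gas phase that comes to 17.9 kcal/mol. The path has a reaction energy in electronic energy between the minima at the two ends of the path at ωB97M-V/def2-TZVP//B3LYP-D3(BJ)/def2-SVP in the gas phase that comes to 19.9 kcal/mol.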